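`C[C@:7]12[CH:11]=[CH:8][C@H:10]([C:5](=O)[O:2]1)[C:4](CO)=[CH:3]2>>C[c:7]1[cH:11][cH:8][cH:10][c:4](CO)[cH:3]1.O=[C:5]=[O:2]`

`O=[C:5]1[C@@H:10]2[CH:8]=[CH:11][C@:7](C(F)(F)F)([O:2]1)[CH:3]=[C:4]2CO>>O=[C:5]=[O:2].OC[c:4]1[cH:10][cH:8][cH:11][c:7](C(F)(F)F)[cH:3]1`

The pair shown is made of two reactions of a single class: from left to right as drawn, a retro-Diels-Alder loss of carbon dioxide from the bicyclic adduct of a 2-pyrone and an alkyne each time.

The methyl member and the trifluoromethyl member differ in one group: the group on C7 is a methyl group in the one and a trifluoromethyl group in the other. The left-hand side of each reaction holds one molecule, a bicyclic lactone with C7 and C10 as its bridgeheads. Three bridges join these two atoms: C11 and C8, linked by a double bond; C3 and C4, also linked by a double bond; and O2 and C5, the ester unit of the lactone. The right-hand side of each reaction holds two molecules: carbon dioxide, which contains C5 and O2, and a benzene ring made up of C3, C4, C7, C8, C10 and C11.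

In both reactions, two bonds break: C10-C5 and C7-O2. The right-hand side joins no pair of atoms that is unjoined on the left. O2-C5 rises to a double bond. The ring bonds C10-C8, C10-C4, C11-C7 and C7-C3, drawn single on the left-hand side, gain double-bond character in the benzene ring.

On the left-hand side, the changed group stands directly on C7, the bridgehead that loses O2; the other broken bond, C10-C5, lies at the opposite bridgehead. On the right-hand side, the group stands on C7 of the benzene ring, between C3 and C11.

The reaction energies compared are electronic ones, for the gas phase; a difference of 1.0 kcal/mol or less is too close to call; above that, the lower reaction energy is the more negative or less positive one; right-hand side less left-hand side, taken between the separate, relaxed molecules of the two sides: that is either member's reaction energy; reactants and products keep the structures optimised at B3LYP-D3(BJ)/def2-SVP, at whichever level their energy is computed.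

The methyl member has a reaction energy of -42.5 kcal/mol at M06-2X/def2-TZVP, the trifluoromethyl member one of -46.5 kcal/mol: a difference of 4.0 kcal/mol, and the trifluoromethyl member lies lower.

The reaction energies at ωB97M-V/def2-TZVP are -39.8 kcal/mol (the methyl member) and -43.9 kcal/mol (the trifluoromethyl member); the trifluoromethyl member's reaction energy is the lower of the two, by 4.1 kcal/mol.

Run the trifluoromethyl member's reaction forwards and the methyl member's backwards, on paper: the energy of that exchange is the trifluoromethyl member's reaction energy less the methyl member's.

Between M06-2X/def2-TZVP and ωB97M-V/def2-TZVP the shifts in reaction energy are +2.7 kcal/mol for the methyl member, +2.6 kcal/mol for the trifluoromethyl member; the difference between the two changes by 0.1 kcal/mol, from -4.0 kcal/mol to -4.1 kcal/mol.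

In this class, where 326 pairs of 245 reactions are counted, the median sizes are 2.7 kcal/mol for the shift of a reaction energy and 0.2 kcal/mol for the change of a difference; in eight pairs out of ten the change stays at 0.3 kcal/mol or less; a lower member can be named at M06-2X/def2-TZVP in 242 pairs: at ωB97M-V/def2-TZVP the same member is lower in 228, the other in none, and the call is too close in 14; that count includes this pair.

For one more pair from the class, the difference at M06-2X/def2-TZVP serves as the estimate at ωB97M-V/def2-TZVP, to within 0.3 kcal/mol eight times out of ten; in 228 of the 242 ranked pairs the lower member stays the same; for a single reaction energy the median shift is 2.7 kcal/mol, two times the difference's 0.2 kcal/mol or more; whether either level is right in itself, these counts do not say.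

Carried over unchanged, this pair's difference would be off by 0.1 kcal/mol, within the 0.3 kcal/mol allowed; at M06-2X/def2-TZVP as at ωB97M-V/def2-TZVP, the lower reaction energy belongs to the trifluoromethyl member.

How often such an estimate holds was counted on some computed cases of the class; for further cases it may hold less often.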